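What bonds change, how far has each come at the saddle point, and how high is the barrier in the step `FC(F)(F)[c:6]1nc[cH:9][n:7][n:3]1.CC(=O)C(C)(C)[C:5]#[CH:2]>>CC(=O)C(C)(C)[c:5]1[c:6](C(F)(F)F)nc[cH:9][cH:2]1.[N:7]#[N:3]`?

The trifluoromethyl group sits on C6, which is bonded to N3 and to a further ring nitrogen. C9 carries one hydrogen and is bonded to N7, and N3 and N7 are bonded to each other. On the alkyne, C2 carries a hydrogen, while C5 carries a quaternary carbon with two methyl groups and an acetyl group. Partner A is `FC(F)(F)[c:6]1nc[cH:9][n:7][n:3]1`, which bears N3, C6, N7 and C9, and partner B is `[CH:2]#[C:5]C(C)(C)C(C)=O`, which bears C2 and C5. The ring of partner A has six members. Two bonds form, C6-C5 and C9-C2, and two break, C6-N3 and N7-C9. N3 and N7 leave as dinitrogen. The product is a six-membered ring with one nitrogen.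

The step drawn here, read from left to right, is a Diels-Alder reaction of a triazine or pyridazine with an alkyne in which dinitrogen leaves in the same kinetic step. From the saddle point the path followed at this level leads down to the aromatic ring and dinitrogen and passes the bicyclic adduct's geometry without stopping at a minimum.

Does C9-C2 come along with C6-C5, or does one of the two run ahead? Do the ring bonds C6-N3 and N7-C9 stretch at the same time, and where between the two ends does the saddle point lie?

The two ring bonds start out with C6-N3 measuring 1.33 Å at the reactant end of the path and N7-C9 measuring 1.33 Å. At the saddle point, C6-N3 at the transition state, 1.37 Å, and N7-C9, 1.39 Å, are about the same. For the new bonds, C9-C2 at the transition state, 1.98 Å, is shorter than C6-C5, 2.56 Å. Bond orders are Wiberg bond orders in the IAO basis and charges are IAO charges, at B3LYP-D3(BJ)/def2-SVP. On that scale, C9-C2 has covered 31% of the way to its product bond order at the transition state, while C6-C5 has covered 17% of the way to its product bond order. Among the ring bonds, C6-N3 has covered 11% of the way to its product bond order, and N7-C9 has covered 18% of the way to its product bond order. On average the four forming and breaking bonds stand at 19% of their change in bond order, and the saddle point is early. As for the sequence, along the path N7-C9 lags behind C9-C2, and along the path C6-N3 and N7-C9 change together. The path runs in two stages through a single transition state, with no minimum between them.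

Which partner gives electrons on the way to the saddle point? Partner B has given up 0.10 e of charge at the transition state, and partner A has taken up 0.10 e of charge at the transition state.

How high is the step? Here the level is ωB97M-V/def2-TZVP//B3LYP-D3(BJ)/def2-SVP in the gas phase, energies are told in electronic energy and a barrier is measured from the complex of the two partners, save where something else is named. The calculation gives a barrier that comes to 31.5 kcal/mol above the complex of the two partners, in electronic energy at ωB97M-V/def2-TZVP//B3LYP-D3(BJ)/def2-SVP in the gas phase.

What does it cost to bend each partner into shape? The electronic distortion energy of partner A at B3LYP-D3(BJ)/def2-SVP in the gas phase, 21.2 kcal/mol, is larger than that of partner B, 17.5 kcal/mol. Against this cost stands an electronic interaction energy of -19.9 kcal/mol between the two distorted partners at the transition state at B3LYP-D3(BJ)/def2-SVP in the gas phase.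

Where does the step end? It closes with a -95.3 kcal/mol reaction energy between the minima at the two ends of the path, in electronic energy at ωB97M-V/def2-TZVP//B3LYP-D3(BJ)/def2-SVP in the gas phase.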